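How far does the barrier of this step differ from one level of theory to another?

Let us begin with the structures, before any energy comes in. The step as drawn is `CC(C)(C)/[CH:3]=[CH:9]\[CH2:8][B:5](C)C>>CC(C)(C)[C@H:3]([B:5](C)C)[CH:9]=[CH2:8]`. On the left, the boron atom B5 carries two methyl groups and sits on C8, a methylene carbon. C8 is joined to C9, and C9 is double-bonded to C3, which bears the tert-butyl group. On the right, B5 still carries its two methyl groups, but it now sits on C3, next to the tert-butyl group, and C8 has become the methylene end of a double bond to C9.

So which bonds change? B5-C3 forms and B5-C8 breaks. C8-C9 rises to a double bond, and C9-C3 drops to a single bond.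

The step drawn here, read from left to right, is a 1,3-borotropic shift of an allylboron compound.

The saddle point and the minima on both sides were optimised at B3LYP-D3(BJ)/def2-SVP, and each of the other levels is a single point on those geometries. That leaves three questions. How high is the barrier on the geometry's own level? Where do the two sides lie relative to each other? And what do other basis sets and another functional give on the same geometries?

The level is B3LYP-D3(BJ)/def2-SVP in the gas phase and the energies are given in electronic energy, unless something else is named; a barrier is counted from the reactant at its lowest located minimum. The calculation finds a barrier in electronic energy above the reactant at its lowest located minimum at B3LYP-D3(BJ)/def2-SVP in the gas phase that comes to 19.3 kcal/mol. Between the two sides stands a reaction energy in electronic energy between the separate, relaxed molecules of the two sides at B3LYP-D3(BJ)/def2-SVP in the gas phase that comes to 1.4 kcal/mol.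

Now keep the functional of the geometry and exchange the basis set. The first single point brings a barrier in electronic energy above the reactant at its lowest located minimum at B3LYP-D3(BJ)/6-31G(d)//B3LYP-D3(BJ)/def2-SVP in the gas phase that comes to 18.9 kcal/mol. Beside it stands a reaction energy in electronic energy between the separate, relaxed molecules of the two sides at B3LYP-D3(BJ)/6-31G(d)//B3LYP-D3(BJ)/def2-SVP in the gas phase that comes to 0.9 kcal/mol. Set against B3LYP-D3(BJ)/def2-SVP, B3LYP-D3(BJ)/6-31G(d)//B3LYP-D3(BJ)/def2-SVP moves the barrier, counted from the reactant at its lowest located minimum, by 0.4 kcal/mol, which counts as about the same, both in electronic energy in the gas phase.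

Exchange the basis set once again, and the step has a barrier in electronic energy above the reactant at its lowest located minimum at B3LYP-D3(BJ)/def2-TZVP//B3LYP-D3(BJ)/def2-SVP in the gas phase that comes to 21.3 kcal/mol. With it comes a reaction energy in electronic energy between the separate, relaxed molecules of the two sides at B3LYP-D3(BJ)/def2-TZVP//B3LYP-D3(BJ)/def2-SVP in the gas phase that comes to 1.3 kcal/mol. Set against B3LYP-D3(BJ)/def2-SVP, B3LYP-D3(BJ)/def2-TZVP//B3LYP-D3(BJ)/def2-SVP raises the barrier, counted from the reactant at its lowest located minimum, by 2.0 kcal/mol, both in electronic energy in the gas phase.

The second functional comes next, on the same geometries. Its first single point brings a barrier in electronic energy above the reactant at its lowest located minimum at PBE0-D3(BJ)/def2-SVP//B3LYP-D3(BJ)/def2-SVP in the gas phase that comes to 13.8 kcal/mol. The two sides are separated by a reaction energy in electronic energy between the separate, relaxed molecules of the two sides at PBE0-D3(BJ)/def2-SVP//B3LYP-D3(BJ)/def2-SVP in the gas phase that comes to 1.8 kcal/mol. Set against B3LYP-D3(BJ)/def2-SVP, PBE0-D3(BJ)/def2-SVP//B3LYP-D3(BJ)/def2-SVP lowers the barrier, counted from the reactant at its lowest located minimum, by 5.5 kcal/mol, both in electronic energy in the gas phase.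

One level remains, and there the step has a barrier in electronic energy above the reactant at its lowest located minimum at PBE0-D3(BJ)/def2-TZVP//B3LYP-D3(BJ)/def2-SVP in the gas phase that comes to 15.2 kcal/mol. Its companion is a reaction energy in electronic energy between the separate, relaxed molecules of the two sides at PBE0-D3(BJ)/def2-TZVP//B3LYP-D3(BJ)/def2-SVP in the gas phase that comes to 1.5 kcal/mol. Set against B3LYP-D3(BJ)/def2-SVP, PBE0-D3(BJ)/def2-TZVP//B3LYP-D3(BJ)/def2-SVP lowers the barrier, counted from the reactant at its lowest located minimum, by 4.1 kcal/mol, both in electronic energy in the gas phase.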